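The forecaster had the two drawn structures, the list of bonds that change, the method and the medium. It had no energy, no length and no bond order from any calculation.

What do the structures say? The reactant `C=[C:3]([CH:2]=O)/[C:6](N)=[CH:8]\C` carries a formyl group, with C2 as its carbon, on C3. C3 is joined to C6, which bears the amino group, and C6 is doubly bonded to C8, which bears a methyl group. In the product `C=[C:3]=[C:6](N)[CH:8](C)[CH:2]=O` the formyl group stands on C8. C3-C2 breaks and C2-C8 forms. C6-C3 rises to a double bond, and C6-C8 drops to a single bond. C2, C3, C6 and C8 are the reacting atoms, and at the transition state they form a ring of four atoms.

How high would the barrier be? The forecaster reasoned that a carbon group migrating thermally across three carbons has no easy route, so it expected a high barrier. It thought that the amino group would steady positive character on the fragment from C3 to C8, and that the formyl carbon could take up negative character. The forecaster judged that these substituents would bring the barrier down somewhat.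

What would the transition state look like? The forecaster pictured a polarised arrangement in which C2 would bridge C3 and C8 by two long partial bonds. It expected the forming bond to be slightly the longer of the two. The forecaster assumed that reactant and product would lie close in stability, and that the migrating group would be shared almost evenly between the two ends. It concluded that the transition state would be central.

Now the calculation, beginning with the geometry. In the reactant minimum the bond that must go is an ordinary single bond, with C3-C2 at 1.50 Å at the reactant end of the path. The optimised saddle point has C3-C2 at 1.74 Å at the transition state. For this breaking bond, the forecast of 2.12 Å for C3-C2 came out 0.38 Å too long.

The other side of the bridge is the new bond, and the same structure shows C2-C8 at 1.75 Å. The forecast of 2.20 Å for C2-C8 came out 0.45 Å too long. The value toward which this bond is heading is seen in C2-C8 at 1.52 Å at the product end of the path.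

How far has each bond come? A convention is needed here: by bond order is meant the Wiberg bond order in the IAO basis, by charge the IAO charge, at B3LYP-D3(BJ)/def2-SVP. On that scale the saddle point carries a C2-C8 bond order of 0.69 at the transition state and a C3-C2 bond order of 0.67. Expressed as progress, C2-C8 has covered 71% of the way to its product bond order, while C3-C2 has covered 35% of the way to its product bond order. The two bonds that only change order are found with a C6-C3 bond order of 1.18 and a C6-C8 bond order of 1.08.

Where on the path does the saddle point stand? On average the two forming and breaking bonds stand at 53% of their change in bond order. On this question of position, the blind forecast that the transition state would be central holds: the transition state is central.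

What remains is the energy. For what follows, energies are given in electronic energy at ωB97M-V/def2-TZVP//B3LYP-D3(BJ)/def2-SVP in the gas phase, unless something else is named, and a barrier is counted from the minimum at the reactant end of the path. The product end of the path is reached with a 14.5 kcal/mol reaction energy in electronic energy between the minima at the two ends of the path at ωB97M-V/def2-TZVP//B3LYP-D3(BJ)/def2-SVP in the gas phase. At this level the product lies further above the reactant than the forecaster's assumption of close stability implied. The climb to the four-membered saddle point comes out as a 56.9 kcal/mol barrier in electronic energy above the minimum at the reactant end of the path at ωB97M-V/def2-TZVP//B3LYP-D3(BJ)/def2-SVP in the gas phase. Set against that figure, the blind forecast of 38.0 kcal/mol for the barrier in electronic energy above the minimum at the reactant end of the path at ωB97M-V/def2-TZVP//B3LYP-D3(BJ)/def2-SVP in the gas phase came out 18.9 kcal/mol too low.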